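`C[C:6]1(C)[O:1][CH:9]=[C:5]1c1ccc([N+](=O)[O-])cc1>>C[C:6](C)=[C:5](c1ccc([N+](=O)[O-])cc1)[CH:9]=[O:1]`

`C[C:6]1(C)[O:1][CH:9]=[C:5]1C(=O)C(F)(F)F>>C[C:6](C)=[C:5](C(=O)C(F)(F)F)[CH:9]=[O:1]`

One class holds both reactions shown: taken from left to right as drawn, either one is a four-electron ring opening of a 2H-oxete.

The single change between the two structures is the group on C5: a 4-nitrophenyl group in the 4-nitrophenyl member, a trifluoroacetyl group in the trifluoroacetyl member. On the left-hand side of each reaction stands a four-membered ring of O1, C9, C5 and C6, with two methyl groups on C6, one hydrogen on C9 and a double bond between C9 and C5. On the right-hand side of each stands an open chain with an aldehyde end: C9 carries O1 and its hydrogen, C6 forms the other end of the chain with its methyl groups, and C5 stands between them. The bond changes are the same in both members. O1-C6 breaks, and with it the ring is gone. O1-C9 rises to a double bond, C5-C6 rises to a double bond, and C9-C5 drops to a single bond. The varied group sits on C5 on both sides, directly on an atom whose bonds change. In the 4-nitrophenyl member the atom bonded to C5 is a carbon of the benzene ring, and the nitro group stands para to it, further off from the bonds that change. In the trifluoroacetyl member the atom bonded to C5 is a carbonyl carbon that bears the trifluoromethyl group, so the right-hand side of this member has two carbonyl groups on C5, that of the varied group and that of C9 and O1.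

A reaction energy is, for both members, the difference between the reactant and the product, each at its lowest located minimum, left-hand side subtracted from right-hand side; the structures of reactants and products were optimised once, at B3LYP-D3(BJ)/def2-SVP, and both levels use them; two reaction energies within 1.0 kcal/mol of each other are too close to call; otherwise the more negative one is named as the lower; gas phase and electronic energy are common to the four reaction energies.

At M06-2X/def2-TZVP the 4-nitrophenyl member shows a reaction energy of -15.2 kcal/mol, the trifluoroacetyl member one of -11.0 kcal/mol: a difference of 4.2 kcal/mol, and the 4-nitrophenyl member lies lower.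

The 4-nitrophenyl member's reaction energy at ωB97M-V/def2-TZVP amounts to -15.5 kcal/mol, the trifluoroacetyl member's to -10.4 kcal/mol: a difference of 5.1 kcal/mol, and the 4-nitrophenyl member lies lower.

The difference, the trifluoroacetyl member's reaction energy less the 4-nitrophenyl member's, is itself a reaction energy: that of a formal exchange, the trifluoroacetyl member's reaction run forwards and the 4-nitrophenyl member's run backwards.

On going from M06-2X/def2-TZVP to ωB97M-V/def2-TZVP the reaction energy of the 4-nitrophenyl member shifts by -0.3 kcal/mol, the one of the trifluoroacetyl member by +0.6 kcal/mol: the difference goes from +4.2 kcal/mol to +5.1 kcal/mol, a change of 0.9 kcal/mol.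

Within the class (368 counted pairs from 264 reactions), by size, reaction energies shift by 0.3 kcal/mol in the median and differences change by 0.4 kcal/mol; eight in ten differences change by no more than 0.8 kcal/mol; ranking is possible at M06-2X/def2-TZVP for 296 pairs: at ωB97M-V/def2-TZVP the ranking comes out the same in 280, opposite in none, too close to call in 16; this pair is part of that count.

Looking ahead to the next pair of this class, take the difference at ωB97M-V/def2-TZVP to be its value at M06-2X/def2-TZVP: within 0.8 kcal/mol of that value eight times out of ten; of the 296 ranked pairs the ranking survives in 280; single reaction energies are shifted no more than differences in this class: 0.3 kcal/mol against 0.4 kcal/mol in the median; the counts compare one setting with the other and give no verdict on either level.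

The rule, applied to this pair, misses by 0.9 kcal/mol, outside the 0.8 kcal/mol allowed; the 4-nitrophenyl member stays the lower member, at M06-2X/def2-TZVP and at ωB97M-V/def2-TZVP.

How often such an estimate holds was counted on some computed cases of the class; for further cases it may hold less often.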